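The 3,5-difluorophenyl member: `[CH3:8][OH:1].C[C:5](c1cc(F)cc(F)c1)=[O:9]>>[CH2:8]=[O:1].C[C@H:5](c1cc(F)cc(F)c1)[OH:9]`. The pentafluorophenyl member: `[CH3:8][OH:1].C[C:5](c1c(F)c(F)c(F)c(F)c1F)=[O:9]>>[CH2:8]=[O:1].C[C@H:5](c1c(F)c(F)c(F)c(F)c1F)[OH:9]`. The two reactions drawn here belong to one class: read from left to right, each is an uncatalysed transfer of two hydrogens from an alcohol to a carbonyl group.

Same in both: the alcohol is methanol, with C8 as its carbon, O1 as its oxygen, H8 on carbon and H1 on oxygen. The carbonyl partner in both is an aryl methyl ketone: C5 is the carbonyl carbon, double-bonded to O9, and it also carries a methyl group and a benzene ring. Two bonds form and two break. H8 passes from C8 to C5, so H8-C8 breaks and H8-C5 forms. H1 passes from O1 to O9, so O1-H1 breaks and H1-O9 forms. C8-O1 rises to a double bond, and C5-O9 drops to a single bond.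

The one thing changed is the aryl group on C5. In the 3,5-difluorophenyl member the ring has fluorine on its two meta carbons and hydrogen on the ortho and para carbons. In the pentafluorophenyl member all five ring carbons other than the one joined to C5 bear fluorine. The group sits directly on C5, an atom that gains a bond, and no ring atom gains or loses one. The ortho fluorines of the pentafluorophenyl member stand three bonds from C5, the meta fluorines of the 3,5-difluorophenyl member four.

Each member gives formaldehyde, from C8 and O1, and a secondary alcohol in which C5 bears the methyl group, the aryl ring, the former H8 and the hydroxyl oxygen O9 with the former H1.

The two barriers have the same kind of zero: the separated molecules; the energies in both media rest on the geometries optimised in the gas phase; all barriers here are electronic energies from one level, B3LYP-D3(BJ)/def2-SVP; at 1.0 kcal/mol or less a gap counts as too close to call. In the gas phase one finds a barrier of 25.0 kcal/mol for the 3,5-difluorophenyl member and of 23.5 kcal/mol for the pentafluorophenyl member, a gap of 1.5 kcal/mol with the pentafluorophenyl member as the lower. The barriers in a conductor-like polarizable continuum model of toluene are 26.3 kcal/mol for the 3,5-difluorophenyl member and 24.9 kcal/mol for the pentafluorophenyl member; the gap is 1.4 kcal/mol, and the lower barrier is the pentafluorophenyl member's. With the change of medium the 3,5-difluorophenyl member's barrier moves by +1.3 kcal/mol and the pentafluorophenyl member's by +1.4 kcal/mol; the gap between the two, counted as the pentafluorophenyl member's barrier less the 3,5-difluorophenyl member's, changes from -1.5 kcal/mol to -1.4 kcal/mol, by 0.1 kcal/mol. Among 271 counted pairs that 267 reactions of the class form, the median size of a barrier's move is 1.4 kcal/mol, that of a gap's move 0.2 kcal/mol; 0.5 kcal/mol or less is the move of eight gaps in ten; of the 163 pairs whose gap is called in the gas phase, the order in the conductor-like model of toluene is the same in 144, the reverse in none and too close to call in 19; this pair is among those counted. Turning to a further pair of the class, the estimate of the gap in the conductor-like model of toluene is the gap in the gas phase, to within 0.5 kcal/mol in eight cases of ten; the barriers themselves move at least twice as far: 1.4 kcal/mol in the median against 0.2 kcal/mol; how true the continuum model is lies outside these numbers. For this pair the gap's move is 0.1 kcal/mol: within the 0.5 kcal/mol that covers eight cases of ten; the pentafluorophenyl member has the lower barrier in the gas phase and in the conductor-like model of toluene alike: the order holds.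

How often such an estimate holds was counted on some computed cases of the class; for further cases it may hold less often.

The gas-phase barriers are better taken from ωB97M-V/def2-TZVP, which on the same geometries gives 33.6 kcal/mol for the 3,5-difluorophenyl member and 32.2 kcal/mol for the pentafluorophenyl member.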